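How high is the barrier of the step `COC(=O)C[N+:7](=[CH2:1])[O-:9].CS(=O)(=O)[C:2](C)=[CH2:3]>>COC(=O)C[N:7]1[CH2:1][C@:2](C)(S(C)(=O)=O)[CH2:3][O:9]1`, and what does its transition state look like?

The forecaster reasoned that the methylsulfonyl group would draw electrons strongly out of the alkene. It reasoned that the alkene would then be the electron-poor component and that the nitrone would be the donor through its oxygen end.

As drawn, from left to right, this step is a 1,3-dipolar cycloaddition of a nitrone to an alkene.

Partner A is `[CH2:1]=[N+:7]([O-:9])CC(=O)OC`, which bears C1, N7 and O9, and partner B is `[CH2:3]=[C:2](C)S(C)(=O)=O`, which bears C2 and C3. The drawing shows what has to change. C1-C2 forms and O9-C3 forms, and these two new bonds close a five-membered ring of C1, C2, C3, O9 and N7. C1-N7 drops to a single bond, and C2-C3 drops to a single bond. In the product C2 carries the methyl and methylsulfonyl groups, and N7 carries the chain that ends in the methyl ester.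

The forecaster reasoned that the larger orbital coefficient of the alkene would sit at the unsubstituted C3. It reasoned that O9-C3 should therefore be the more advanced of the two forming bonds. C1-C2 was expected to be the less advanced, since approach to C2 would be hampered by its methyl and methylsulfonyl groups. The forecaster judged that this hampered approach would raise the barrier. The forecaster assumed that the dispersion correction would pull the molecules together and would lower the barrier a little. The forecaster inferred that a new quaternary centre at C2 and the uneven pace of the two bonds would make the transition state central. The forecaster concluded that the carbon-carbon distance should be noticeably longer than the carbon-oxygen distance.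

Now the geometry of the saddle point. Along C1-C2 the optimised structure has a C1-C2 distance of 2.23 Å at the transition state. The forecast of 2.35 Å for C1-C2 came out 0.12 Å too long, which counts as a hit. That bond ends with a C1-C2 distance of 1.56 Å at the product end of the path.

The carbon-oxygen bond comes next. In the calculation the saddle point has an O9-C3 distance of 1.97 Å at the transition state. The forecast of 2.05 Å for O9-C3 came out 0.08 Å too long, which counts as a hit. The finished ring has an O9-C3 distance of 1.43 Å at the product end of the path.

Distances alone leave open how much bonding is present, and that is the next question. Bond orders are Wiberg bond orders in the IAO basis and charges are IAO charges, at B3LYP-D3(BJ)/def2-SVP. At the saddle point the bonds being made show a C1-C2 bond order of 0.36 at the transition state and an O9-C3 bond order of 0.45. The bonds of the starting molecules stand at a C1-N7 bond order of 1.40, a C2-C3 bond order of 1.44 and an N7-O9 bond order of 1.19.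

How far has the path come at this point? Along the path the bonds change in one stage. C1-C2 stands at 36% of its change in bond order at the transition state, and O9-C3 stands at 44% of its change in bond order. The two forming bonds have made 40% of their change in bond order on average. The blind forecast that the transition state would be central holds: the saddle point is central.

How much charge has crossed between the two molecules there? Partner A has given up 0.09 e of charge at the transition state, and partner B has taken up 0.09 e of charge at the transition state. The frontier orbitals of the separate molecules are the next thing to compare. The gap from the HOMO of partner A to the LUMO of partner B at B3LYP-D3(BJ)/def2-SVP, 5.1 eV, is smaller than the gap from the HOMO of partner B to the LUMO of partner A at B3LYP-D3(BJ)/def2-SVP, 7.0 eV.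

Now the energies. Unless the sentence names something else, read every energy as electronic energy at B3LYP-D3(BJ)/def2-TZVP on geometries from B3LYP-D3(BJ)/def2-SVP in the gas phase and every barrier as measured from the separated molecules. The price of bending each molecule into its saddle-point shape comes first. The electronic distortion energy of partner A at B3LYP-D3(BJ)/def2-SVP in the gas phase, 14.7 kcal/mol, is larger than that of partner B, 12.6 kcal/mol. Against that price stands an electronic interaction energy of -32.2 kcal/mol between the two distorted partners at the transition state at B3LYP-D3(BJ)/def2-SVP in the gas phase.

For the whole step, from the two molecules to the ring, the calculation gives a reaction energy that comes to -28.9 kcal/mol between the separate, relaxed molecules of the two sides, in electronic energy at B3LYP-D3(BJ)/def2-TZVP//B3LYP-D3(BJ)/def2-SVP in the gas phase. The climb itself comes to a barrier of 3.5 kcal/mol above the separated molecules, in electronic energy at B3LYP-D3(BJ)/def2-TZVP//B3LYP-D3(BJ)/def2-SVP in the gas phase. The blind forecast of 14.0 kcal/mol for the barrier in electronic energy above the separated molecules at B3LYP-D3(BJ)/def2-TZVP//B3LYP-D3(BJ)/def2-SVP in the gas phase came out 10.5 kcal/mol too high. With the geometries unchanged, a better level, ωB97M-V/def2-TZVP, gives this step a reaction energy of -39.9 kcal/mol.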